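Before anything else, I look at what sits on the reacting atoms in the drawing: `[CH:3]#[N+:7][CH2-:6].CCC[C:1]#[C:9]C>>CCC[C:1]1=[C:9](C)[CH2:6][N:7]=[CH:3]1`.

As drawn, from left to right, this step is a 1,3-dipolar cycloaddition of a nitrile ylide to an alkyne.

The ylide is a chain of three heavy atoms: C3 carries a single hydrogen and is triple-bonded to N7, which bears the positive charge, and C6 is a methylene end with the negative charge. The alkyne is internal and unsymmetrical: C1 carries a propyl chain, C9 carries a methyl group, and neither carbon has a hydrogen. Two new bonds form: C3-C1 joins the hydrogen-bearing end of the ylide to the propyl-bearing alkyne carbon, and C6-C9 joins the methylene end to the methyl-bearing one. C1-C9, triple in the alkyne, is a double bond in the product. What is new in the product is a neutral ring of five atoms, in which the ylide's carbon-nitrogen triple bond has become a double bond and C6 is a ring methylene between C9 and N7.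

The two barriers are taken from the separated molecules; one level serves throughout, B3LYP-D3(BJ)/def2-SVP, for geometries and harmonic frequencies too; free energies are for ideal gases at 1 atm each, 298.15 K; in this class two molecules meet at the saddle point.

Three terms lead from the electronic barrier to the free energy of activation: zero-point energy, thermal enthalpy, and minus the temperature times the entropy, each as a change.

For this step the calculation gives 10.1 kcal/mol in electronic energy and 23.2 kcal/mol in free energy: its correction is +13.1 kcal/mol.

The entropy term alone comes to +12.5 kcal/mol: at the saddle point two molecules move as one unit, and free motion has turned into vibration.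

167 steps counted for the class: a median correction of +12.6 kcal/mol, four in five between +11.6 kcal/mol and +13.7 kcal/mol; this step's correction lies inside that range.

The rule to carry over: electronic barrier plus 12.6 kcal/mol gives the barrier in free energy, within 1.1 kcal/mol for at least four in five counted steps.

Here: 10.1 kcal/mol plus 12.6 kcal/mol makes 22.7 kcal/mol, against 23.2 kcal/mol computed: 0.5 kcal/mol apart, inside the margin.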